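Which groups sit on the reacting atoms, and what can be trusted from a drawing alone? Start with one member, the acetamido member, as drawn: `CC(=O)N[c:3]1o[cH:5][cH:7][cH:9]1.COC(=O)OC[CH:2]=[O:4]>>COC(=O)OC[C@H:2]1[C@@H:5]2O[C@@:3](NC(C)=O)([CH:9]=[CH:7]2)[O:4]1`. The furan ring carries its group on C3, a carbon joined to the ring oxygen. The other carbon joined to that oxygen, C5, bears a hydrogen. C7 and C9 complete the ring, with C9 joined to C3 and C7 joined to C5. The other reactant is the same molecule in every member, `COC(=O)OC[CH:2]=[O:4]`. Its aldehyde carbon, C2, bears a hydrogen and a methylene group that carries the carbonate, and its aldehyde oxygen is O4.

What must happen to these atoms? Two bonds form: C5-C2 and C3-O4. C2-O4 drops to a single bond. C5-C7 and C9-C3 drop to single bonds, and C7-C9 rises to a double bond. At the transition state the reacting atoms form a ring of six atoms: C3, C9, C7, C5, C2 and O4.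

What differs from member to member? Only the group on C3, and that group stands directly on a reacting atom, the one that O4 has to reach. The drawn structures sort the members by the atom that joins the group to C3. The methoxy member joins through oxygen, in `CO[c:3]1[cH:9][cH:7][cH:5]o1`. The acetamido member joins through nitrogen. The methylthio member joins through sulfur, in `CS[c:3]1[cH:9][cH:7][cH:5]o1`. The ethyl member joins through carbon, in `CC[c:3]1[cH:9][cH:7][cH:5]o1`. The last two carry a halogen on C3 itself, in `Brc1ccco1` and `Clc1ccco1`.

Can anything be said of the barriers from this alone? The forecaster reasoned that the barrier would depend on how well the group supports positive character building up at C3. A group able to push a lone pair into the ring should lower the barrier. The forecaster expected that the methoxy member would have the lowest barrier because oxygen should be the strongest such donor with the best orbital match to carbon. The acetamido member should come just above it because the acetyl group would pull on the same nitrogen lone pair. The methylthio member should come next because the lone pairs of sulfur would overlap less well with the carbon framework. The ethyl member should follow because it would offer only weak donation. The halogens would withdraw electron density from the ring and from C3, and their lone-pair donation should be weak. Both halogen members should therefore stand above all the donors and above ethyl. Bromine should withdraw less strongly than chlorine, and its softer lone pairs should serve a cationic center somewhat better. The forecaster expected that the chloro member would have the highest barrier of all.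

A number means little until its terms are fixed: unless the sentence names something else, read every energy as electronic energy at ωB97M-V/def2-TZVP on geometries from B3LYP-D3(BJ)/def2-SVP in the gas phase and every barrier as measured from the separated molecules. Now the six barriers: the blind forecast that the barriers would rise in the order the methoxy member, the acetamido member, the methylthio member, the ethyl member, the bromo member and the chloro member holds as far as the calculation tells them apart: in rising order of the barrier in electronic energy above the separated molecules at ωB97M-V/def2-TZVP//B3LYP-D3(BJ)/def2-SVP in the gas phase: the methoxy member, 11.4 kcal/mol; the acetamido member, 14.6 kcal/mol; the methylthio member, 17.3 kcal/mol; the ethyl member, 18.4 kcal/mol; the chloro member, 20.5 kcal/mol, and the bromo member, 21.2 kcal/mol, about the same. How wide is the whole spread? The series covers a range of 9.8 kcal/mol between the lowest and the highest value of the barrier in electronic energy above the separated molecules at ωB97M-V/def2-TZVP//B3LYP-D3(BJ)/def2-SVP in the gas phase in the series.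

A barrier leaves open what the structure at the top of the climb looks like. What has to be known next is how far the two forming bonds have come. For that, bond orders are Wiberg bond orders in the IAO basis, at B3LYP-D3(BJ)/def2-SVP. Does the top of the path sit at one place across the series? The transition state is central in all six members.

And bond by bond? Take the methoxy member: C5-C2 has covered 66% of the way to its product bond order at the transition state of the methoxy member, and C3-O4 has covered 26% of the way to its product bond order. The ethyl member, with carbon on C3, deserves the same check: C5-C2 has covered 64% of the way to its product bond order at the transition state of the ethyl member, and C3-O4 has covered 37% of the way to its product bond order. The chloro member gets it too: C5-C2 has covered 64% of the way to its product bond order at the transition state of the chloro member, and C3-O4 has covered 35% of the way to its product bond order.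

Three members make no series. How evenly do the two forming bonds change across all six? In rising order of the synchronicity at the transition state: the methoxy member, 0.56; the acetamido member, 0.62, and the methylthio member, 0.62, about the same; the bromo member, 0.71, and the chloro member, 0.71, and the ethyl member, 0.73, about the same.

One quantity remains that needs no bond-order scheme at all, a plain distance. How long is C3-O4 at the transition state in each member? In rising order of the length of C3-O4 at the transition state: the bromo member, 2.06 Å, and the chloro member, 2.06 Å, and the ethyl member, 2.06 Å, about the same; the acetamido member, 2.13 Å, and the methylthio member, 2.13 Å, about the same; the methoxy member, 2.19 Å. Does the C3-O4 distance at the transition state go along with the barrier here? Among the six members, in every pair that differs in both, the lower barrier in electronic energy above the separated molecules at ωB97M-V/def2-TZVP//B3LYP-D3(BJ)/def2-SVP in the gas phase goes with the longer C3-O4 distance at the transition state; in three further pairs the barrier differs though that distance does not.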